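`[CH3:3][CH3:5].NO[N:6]=[O:9]`

Two bonds have to form, H3-N6 and H5-O9, and two have to break, C3-H3 and C5-H5. C5-C3 rises to a double bond and N6-O9 drops to a single bond in the same step. Both hydrogens pass from the neighbouring carbons of `[CH3:3][CH3:5]` to the two ends of the nitrogen-oxygen double bond of `NO[N:6]=[O:9]`: H3 goes from C3 to N6, and H5 goes from C5 to O9. The products are `[CH2:3]=[CH2:5]` and `NO[NH:6][OH:9]`. At the saddle point, the reacting atoms H3, C3, C5, H5, O9 and N6 form a ring of six atoms.

This saddle point and the minima on both sides were optimised at B3LYP-D3(BJ)/def2-SVP, and every other level named here is a single point on those geometries. How high is the barrier for this step, what is the reaction energy, and how far do both numbers differ from level to level? Energies are given in electronic energy at B3LYP-D3(BJ)/def2-SVP in the gas phase, unless something else is named, and a barrier is counted from the separated molecules. The calculation arrives at a 49.1 kcal/mol barrier in electronic energy above the separated molecules at B3LYP-D3(BJ)/def2-SVP in the gas phase. For the step as a whole, it gives a 30.0 kcal/mol reaction energy in electronic energy between the separate, relaxed molecules of the two sides at B3LYP-D3(BJ)/def2-SVP in the gas phase.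

How high is the barrier once the dispersion term is taken away? Single points on the same structures yield a 52.8 kcal/mol barrier in electronic energy above the separated molecules at B3LYP/def2-SVP//B3LYP-D3(BJ)/def2-SVP in the gas phase. Beside it stands a 29.9 kcal/mol reaction energy in electronic energy between the separate, relaxed molecules of the two sides at B3LYP/def2-SVP//B3LYP-D3(BJ)/def2-SVP in the gas phase. At B3LYP-D3(BJ)/def2-SVP, in electronic energy, the D3(BJ) dispersion term lowers the barrier, counted from the separated molecules, by 3.7 kcal/mol.

The remaining two levels differ from the geometry's own level in both functional and basis set. What do they give for the same saddle point? The first of them brings a 56.7 kcal/mol barrier in electronic energy above the separated molecules at M06-2X/def2-TZVP//B3LYP-D3(BJ)/def2-SVP in the gas phase. For the two sides of the step, the same single points give a 23.3 kcal/mol reaction energy in electronic energy between the separate, relaxed molecules of the two sides at M06-2X/def2-TZVP//B3LYP-D3(BJ)/def2-SVP in the gas phase. Going from B3LYP-D3(BJ)/def2-SVP to M06-2X/def2-TZVP//B3LYP-D3(BJ)/def2-SVP, in electronic energy in the gas phase, raises the barrier, counted from the separated molecules, by 7.7 kcal/mol. The second brings a 59.0 kcal/mol barrier in electronic energy above the separated molecules at ωB97M-V/def2-TZVP//B3LYP-D3(BJ)/def2-SVP in the gas phase. Its counterpart for the whole step is a 25.9 kcal/mol reaction energy in electronic energy between the separate, relaxed molecules of the two sides at ωB97M-V/def2-TZVP//B3LYP-D3(BJ)/def2-SVP in the gas phase. Going from B3LYP-D3(BJ)/def2-SVP to ωB97M-V/def2-TZVP//B3LYP-D3(BJ)/def2-SVP, in electronic energy in the gas phase, raises the barrier, counted from the separated molecules, by 9.9 kcal/mol.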